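A: Start from the drawing, `CC(C[CH:6]=[O:1])[CH:9](C)[NH2:7]`. C9 bears a methyl group, the hydrogen H9 and the amino nitrogen N7, which carries H7. At the other end of the chain sits the aldehyde, C6 doubly bonded to O1. Two saturated carbons separate C9 from C6, one of them with its own methyl group.

B: And the product?

A: `[H]/[N:7]=[C:9](\C)C(C)C[CH2:6][OH:1]`. An imine at C9 and a primary alcohol at C6. H9 leaves C9 and ends on C6. H7 leaves N7 and ends on O1.

B: In bonds, please.

A: C9-H9 breaks and N7-H7 breaks. C6-H9 forms and O1-H7 forms. C9-N7 rises to a double bond, and C6-O1 drops to a single bond. The reacting atoms close a ring of six at the transition state.

B: What would somebody say who had only these drawings?

A: A forecaster tried it blind. The forecaster pictured H9 moving as a hydride and H7 as a proton. It reasoned that the proton is the more mobile of the two, so the bond from nitrogen to hydrogen should loosen first. The cleavage at carbon was expected to be concentrated at the saddle point, which would give a path in two stages.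

B: And the position of the saddle point?

A: The forecaster judged the overall change to be close to thermoneutral, so the transition state should sit in the middle of the path. On the height, the forecaster argued that a strong bond from carbon to hydrogen must be broken and that the aldehyde carbon would be only weakly electrophilic. It thought the lone pair on nitrogen and the methyl group on C9 would help, and it expected the bicyclic arrangement to take much of that help back.

B: Then let us walk the path. Conventions before anything else.

A: Throughout, energies are given in electronic energy at B3LYP-D3(BJ)/def2-SVP in the gas phase, unless something else is named, and a barrier is counted from the minimum at the reactant end of the path. Also, the bond orders are of Wiberg's kind, in the IAO basis and the charges are IAO charges.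

B: Where do the two hydrogens stand at the reactant end of the stretch?

A: Look at H9 between C9 and C6, and at H7 between N7 and O1: 2% into the stretch of the path in which the bonds change, the electronic energy at B3LYP-D3(BJ)/def2-SVP in the gas phase stands at 13.3 kcal/mol above the minimum at the reactant end of the path; C6-H9 is 1.88 Å long (bond order 0.06), O1-H7 is 1.88 Å long (0.05), C9-H9 is 1.12 Å long (0.86), N7-H7 is 1.03 Å long (0.87).

B: Now the top. Where does it lie?

A: The transition state comes at 51% of the stretch of the path in which the bonds change. On that position, the blind forecast that the transition state would be central holds: judged by how far the bond changes have come, the transition state is central.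

B: How high is it?

A: The path's summit corresponds to a barrier in electronic energy above the minimum at the reactant end of the path at B3LYP-D3(BJ)/def2-SVP in the gas phase that comes to 36.4 kcal/mol. A single-point energy on the same geometries yields a barrier in electronic energy above the minimum at the reactant end of the path at ωB97M-V/def2-TZVP//B3LYP-D3(BJ)/def2-SVP in the gas phase that comes to 41.9 kcal/mol.

B: And against the blind number?

A: The blind forecast of 34.0 kcal/mol for the barrier in electronic energy above the minimum at the reactant end of the path at B3LYP-D3(BJ)/def2-SVP in the gas phase lies 2.4 kcal/mol under the calculated value.

B: Which of the two hydrogens is further across at the top?

A: For the two bonds that break, at the transition state, N7-H7 is less advanced than C9-H9. For the two that form, at the transition state, C6-H9 is further along than O1-H7.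

B: Does that carry over to the whole path?

A: Concerning the sequence, the blind forecast that N7-H7 would change before C9-H9 along the path does not hold: along the path N7-H7 lags behind C9-H9.

B: Can you pin it to places on the path?

A: For the hydrogen on carbon, C9-H9 reaches half of its change at 43% of the stretch of the path in which the bonds change. For the one on nitrogen, N7-H7 reaches half of its change at 62% of that stretch.

B: Show me the product side, with an eye on H7.

A: Past the summit, 74% into the stretch of the path in which the bonds change, the electronic energy at B3LYP-D3(BJ)/def2-SVP in the gas phase stands at 18.9 kcal/mol above the minimum at the reactant end of the path; C6-H9 is 1.13 Å long (bond order 0.87), O1-H7 is 1.03 Å long (0.64), C9-H9 is 1.90 Å long (0.06), N7-H7 is 1.48 Å long (0.24).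

B: Is there a second stage anywhere in this?

A: As to the profile's form, the blind forecast that the path would run in two stages does not hold: the path has a single stage.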